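`Cl[C:9]1=[CH:7]CC[CH:1]=[CH:6]1.O=[N+]([O-])[C:3]#[C:8]C(F)(F)F>>O=[N+]([O-])[C:3]1=[C:8](C(F)(F)F)[C@H:1]2CC[C@@H:7]1[C:9](Cl)=[CH:6]2`

`C[C:9]1=[CH:7]CC[CH:1]=[CH:6]1.O=[N+]([O-])[C:3]#[C:8]C(F)(F)F>>C[C:9]1=[CH:6][C@@H:1]2CC[C@H:7]1[C:3]([N+](=O)[O-])=[C:8]2C(F)(F)F`

The two reactions shown share their class: either one, taken from left to right as drawn, is a Diels-Alder reaction with an alkyne as the dienophile.

The chloro member carries a chlorine atom on C9 where the methyl member carries a methyl group, and that is the single change between the two structures. On the left-hand side of each reaction stand two molecules. One is a six-membered carbon ring with the double bonds C7-C9 and C6-C1, joined through the single bond C9-C6; its two remaining ring atoms are methylene groups that link C7 and C1. The other is an alkyne with the triple bond C3-C8, a nitro group on C3 and a trifluoromethyl group on C8. On the right-hand side of each reaction stands one bicyclic molecule. In both members two bonds form, C7-C3 and C1-C8, and they close a new six-membered ring of C1, C6, C9, C7, C3 and C8. C7-C9 drops to a single bond, and C6-C1 drops to a single bond. C9-C6 rises to a double bond. C3-C8 drops to a double bond. The changed group stands on C9 on both sides. C9 is itself an atom whose bonds change, as an end of C7-C9 and of C9-C6, and it is bonded directly to C7, one end of the new bond C7-C3. Between C9 and C1, an end of the new bond C1-C8, stands C6.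

Both reaction energies are defined alike: the difference between the separate, relaxed molecules of the two sides, with the left-hand side subtracted; a difference of 1.0 kcal/mol or less is too close to call; above that, the lower reaction energy is the more negative or less positive one; what is compared throughout is the electronic reaction energy at B3LYP-D3(BJ)/def2-SVP; the four numbers rest on the structures optimised in the gas phase.

In the gas phase the reaction energy of the chloro member is -74.6 kcal/mol and that of the methyl member -76.9 kcal/mol: a difference of 2.3 kcal/mol, and the methyl member lies lower.

In a conductor-like polarizable continuum model of toluene, -75.2 kcal/mol is computed as the reaction energy of the chloro member, -77.8 kcal/mol as that of the methyl member; the two differ by 2.6 kcal/mol, with the methyl member the lower.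

On paper, the methyl member's reaction forwards and the chloro member's backwards add up to an exchange, whose energy is the methyl member's reaction energy less the chloro member's.

The step from the gas phase to the conductor-like model of toluene changes the reaction energy of the chloro member by -0.6 kcal/mol and that of the methyl member by -0.9 kcal/mol; the difference between the two changes by 0.3 kcal/mol, from -2.3 kcal/mol to -2.6 kcal/mol.

In this class, where 112 pairs of 157 reactions are counted, the median sizes are 0.5 kcal/mol for the shift of a reaction energy and 0.2 kcal/mol for the change of a difference; in eight pairs out of ten the change stays at 0.4 kcal/mol or less; 92 pairs can be ranked in the gas phase, and in the conductor-like model of toluene the ranking is unchanged in 87, reversed in none and lost, as too close, in 5; the pairs counted for the class include this pair.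

For one more pair from the class, the difference in the gas phase is kept as the estimate in the conductor-like model of toluene, with 0.4 kcal/mol either way covering eight cases out of ten; in 87 of the 92 ranked pairs the lower member stays the same; single reaction energies are shifted at least twice as much, 0.5 kcal/mol against 0.2 kcal/mol in the median; the counts compare one setting with the other and give no verdict on the continuum model.

The rule, applied to this pair, misses by 0.3 kcal/mol, within the 0.4 kcal/mol allowed; and the methyl member keeps the lower reaction energy from the gas phase to the conductor-like model of toluene.

How often such an estimate holds was counted on some computed cases of the class; for further cases it may hold less often.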